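Problem. For the step `O=[C:6](O)[NH:3][C:1]#[CH:4]>>O=[C:6](O)[CH:4]=[C:1]=[NH:3]`, how high is the barrier, and which of the two bonds to the migrating carbon, N3-C6 or C6-C4, is further along at the transition state? The convention for the answer is this: unless something else is named, an energy here is an electronic energy at B3LYP-D3/TZVP in the gas phase, and a barrier is counted from the reactant as the data set optimised it on its own. The energies are the RGD1 data set's own, at B3LYP-D3/TZVP; the set assigned the saddle point to this reaction with a trained classifier and reports no path followed from it at a DFT level; bond orders and charges are ours, at B3LYP-D3(BJ)/def2-SVP on the data set's geometries. The data set lists this step in the opposite direction: the side told here as the reactant is the one that it lists as the product, and the barrier told here is counted from the data set's own energies of the saddle point and of that side.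

Solution. Read the structures as drawn. In the reactant `[CH:4]#[C:1][NH:3][C:6](=O)O` the nitrogen N3 carries the carboxyl carbon C6 and the alkyne carbon C1, and C1 is triply bonded to the terminal carbon C4. In the product `[NH:3]=[C:1]=[CH:4][C:6](=O)O` the carboxyl group sits on C4, and C1 is the middle atom of a cumulated unit, doubly bonded to both C4 and N3. Two bonds are therefore exchanged: N3-C6 breaks and C6-C4 forms. Beside them, C1-C4 drops to a double bond and N3-C1 rises to a double bond. The carboxyl carbon changes partner from one terminus of the three-atom chain N3, C1, C4 to the other, so the reacting atoms N3, C1, C4 and C6 close a ring of four atoms at the transition state.

What height and what geometry would one guess from these drawings alone? The forecaster reasoned that a carbonyl carbon could accept partial bonding from C4 while its bond to N3 weakens. It thought that the nitrogen lone pair would push electron density through the triple bond to C4. Against this, the forecaster argued that the small ring should be costly, that the alkyne would have to bend, and that the lone pair would be tied up by the carbamate group. The forecaster concluded that the barrier should be eased by the accepting carboxyl carbon and by a product it expected to be the more stable side. For the geometry, the forecaster pictured a fairly even four-centre arrangement. It expected a forming bond that was long and a breaking bond that was stretched but not ruptured.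

Now the energies. For the climb the calculation gives a barrier of 74.0 kcal/mol in electronic energy at B3LYP-D3/TZVP in the gas phase (above the reactant as the data set optimised it on its own). On the height: the blind forecast of 39.0 kcal/mol for the barrier in electronic energy at B3LYP-D3/TZVP in the gas phase (above the reactant as the data set optimised it on its own) lies 35.0 kcal/mol under the calculated value. Between the two sides the calculation gives a -16.7 kcal/mol reaction energy in electronic energy at B3LYP-D3/TZVP in the gas phase (between the molecules of the two sides, each as the data set optimised it on its own). The back reaction has a reverse barrier of 90.7 kcal/mol in electronic energy at B3LYP-D3/TZVP in the gas phase (above the product as the data set optimised it on its own).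

Next the geometry of the four-membered ring. The calculated saddle point shows N3-C6 at 2.12 Å and C6-C4 at 2.25 Å at the transition state. On the breaking bond: the forecast of 1.86 Å for N3-C6 is 0.26 Å shorter than the calculated value. On the forming bond: the forecast of 2.02 Å for C6-C4 is 0.23 Å shorter than the calculated value.

How far has each bond changed in this one picture? For what comes next, charges are IAO charges and bond orders are Wiberg bond orders in the IAO basis, at B3LYP-D3(BJ)/def2-SVP on the data set's geometries. The migrating carbon has an N3-C6 bond order of 0.25 at the transition state and a C6-C4 bond order of 0.21. Expressed as shares of the whole change between reactant and product: N3-C6 stands at 79% of its change in bond order, and C6-C4 stands at 18% of its change in bond order. On the comparison that the problem asks for: at the transition state, N3-C6 is further along than C6-C4. The chain that the carboxyl group spans shows a C1-C4 bond order of 2.25 at the transition state and an N3-C1 bond order of 1.35. The charges of the calculation describe C6 with a charge of 0.65 e, N3 with a charge of -0.57 e and C4 with a charge of -0.35 e. On the position of the saddle point: on average the two forming and breaking bonds stand at 49% of their change in bond order, and the saddle point is central.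

Answer: a barrier of 74.0 kcal/mol in electronic energy at B3LYP-D3/TZVP in the gas phase (above the reactant as the data set optimised it on its own); N3-C6 further along than C6-C4 at the transition state.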